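Bonds to make in `C/[CH:5]=[CH:8]/[CH:1]=[CH2:6].CC/[CH:3]=[N:4]/C>>CC[C@@H:3]1[C@@H:5](C)[CH:8]=[CH:1][CH2:6][N:4]1C`: C5-C3 forms and C6-N4 forms. On the breaking side the drawing shows double bonds turning single: C3-N4 drops to a single bond, C5-C8 drops to a single bond, and C1-C6 drops to a single bond. Then C8-C1 rises to a double bond, in the middle of the diene. In the product C3, C5, C8, C1, C6 and N4 make up a six-membered ring, with the ethyl group on C3, a methyl group on C5 and another methyl group on N4.

As drawn, from left to right, this step is a hetero-Diels-Alder reaction of a diene with a heterodienophile.

Geometries: the saddle point and the minima on both sides were optimised at B3LYP-D3(BJ)/def2-SVP, and every other level here is a single point on those structures. The transition state is exo, with ethyl as the reference group, and its reacting atoms form a ring of six atoms.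

Open for me: how high is this saddle point above the two separated molecules? How far does that number differ from level to level, which way does each shift go, and what happens to the reaction energy?

Convention for everything below: unless something else is named, barriers are counted from the separated molecules and given in electronic energy, in the gas phase, at B3LYP-D3(BJ)/def2-SVP. As a starting point, the calculation gives a 20.0 kcal/mol barrier in electronic energy above the separated molecules at B3LYP-D3(BJ)/def2-SVP in the gas phase. Beside it stands a reaction energy that comes to -29.7 kcal/mol in electronic energy between the separate, relaxed molecules of the two sides at B3LYP-D3(BJ)/def2-SVP in the gas phase.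

Next comes an 18.0 kcal/mol barrier in electronic energy above the separated molecules at PBE0-D3(BJ)/def2-SVP//B3LYP-D3(BJ)/def2-SVP in the gas phase. Going from B3LYP-D3(BJ)/def2-SVP to PBE0-D3(BJ)/def2-SVP//B3LYP-D3(BJ)/def2-SVP, in electronic energy in the gas phase, lowers the barrier, counted from the separated molecules, by 2.0 kcal/mol. The whole step there comes with a reaction energy that comes to -39.0 kcal/mol in electronic energy between the separate, relaxed molecules of the two sides at PBE0-D3(BJ)/def2-SVP//B3LYP-D3(BJ)/def2-SVP in the gas phase.

Another functional and another basis set: the same saddle point carries a 21.3 kcal/mol barrier in electronic energy above the separated molecules at M06-2X/6-31G(d)//B3LYP-D3(BJ)/def2-SVP in the gas phase. Going from B3LYP-D3(BJ)/def2-SVP to M06-2X/6-31G(d)//B3LYP-D3(BJ)/def2-SVP, in electronic energy in the gas phase, raises the barrier, counted from the separated molecules, by 1.3 kcal/mol. Its partner for the whole step is a reaction energy that comes to -34.7 kcal/mol in electronic energy between the separate, relaxed molecules of the two sides at M06-2X/6-31G(d)//B3LYP-D3(BJ)/def2-SVP in the gas phase.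

The last single point has a 25.0 kcal/mol barrier in electronic energy above the separated molecules at ωB97X-D/6-311+G(d,p)//B3LYP-D3(BJ)/def2-SVP in the gas phase. Going from B3LYP-D3(BJ)/def2-SVP to ωB97X-D/6-311+G(d,p)//B3LYP-D3(BJ)/def2-SVP, in electronic energy in the gas phase, raises the barrier, counted from the separated molecules, by 5.0 kcal/mol. To close the set, the step comes with a reaction energy that comes to -31.8 kcal/mol in electronic energy between the separate, relaxed molecules of the two sides at ωB97X-D/6-311+G(d,p)//B3LYP-D3(BJ)/def2-SVP in the gas phase.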